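`C=[C:5](C)[CH2:7][C:8](ON)=[O:1]`

Both reactants share one skeleton. An isopropenyl carbon, C5, is bonded to a methylene, C7, and C7 is bonded to a carbonyl carbon, C8, whose oxygen is O1. The aminooxy member is `C=[C:5](C)[CH2:7][C:8](ON)=[O:1]` and gives `C=[C:5](C)[O:1][C:8](ON)=[CH2:7]`; the amino member is `C=[C:5](C)[CH2:7][C:8](N)=[O:1]` and gives `C=[C:5](C)[O:1][C:8](N)=[CH2:7]`. Set reactant beside product and the bookkeeping is plain: C5-O1 forms, C5-C7 breaks, C7-C8 rises to a double bond and C8-O1 drops to a single bond. The four reacting atoms make a ring of four at the saddle point.

The one thing that differs is the group on C8: an amino group bound through nitrogen in one member, an aminooxy group bound through oxygen in the other. C8 itself gains and sheds no neighbour. It sits next to both C7 and O1, the two atoms that exchange C5.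

What would one expect from the structures alone? The forecaster reasoned that an amino group feeds electron density into the carbonyl strongly, and that this stabilisation of the reactant would be given up when the carbonyl disappears. It reasoned that the oxygen-bound group should donate more weakly, so that the aminooxy reactant would have less to forfeit. The forecaster also thought that negative charge would gather on the unit made of C7, C8 and O1 at the saddle point, and that the aminooxy group should tolerate it better. The forecaster concluded that the aminooxy member should need the smaller climb.

Before any energy, the convention: barriers are counted from the reactant as the data set optimised it on its own; unless something else is named they are given in electronic energy, in the gas phase, at B3LYP-D3/TZVP. The energies are the RGD1 data set's own, at B3LYP-D3/TZVP; the set assigned each saddle point to its reaction with a trained classifier and reports no path followed from any of them at a DFT level; bond orders and charges are ours, at B3LYP-D3(BJ)/def2-SVP on the data set's geometries. On the two barriers side by side: the blind forecast that the aminooxy member would have the lower barrier does not hold: the barrier in electronic energy at B3LYP-D3/TZVP in the gas phase (above the reactant as the data set optimised it on its own) for the aminooxy member, 90.8 kcal/mol, is higher than that for the amino member, 85.0 kcal/mol. The calculation finds that the barrier in electronic energy at B3LYP-D3/TZVP in the gas phase (above the reactant as the data set optimised it on its own) of the aminooxy member lies 5.8 kcal/mol above that of the amino member. On the size of the gap: the blind forecast of 3.0 kcal/mol for the gap by which the aminooxy member would lie below the other, both barriers taken in electronic energy at B3LYP-D3/TZVP in the gas phase (above the reactant as the data set optimised it on its own), came out 8.8 kcal/mol too large.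

Now the two saddle points, where by bond order is meant the Wiberg bond order in the IAO basis, at B3LYP-D3(BJ)/def2-SVP on the data set's geometries. O1 is the atom that takes up C5, and it hangs directly on C8. For the new bond the calculation finds that the share of its change in bond order that C5-O1 has made at the transition state of the amino member, 53%, and that at the transition state of the aminooxy member, 48%, are about the same. The bond given up lies on the other side of C8, and there the share of its change in bond order that C7-C5 has made at the transition state of the amino member, 53%, and the share of its change in bond order that C5-C7 has made at the transition state of the aminooxy member, 58%, are about the same. Within the amino member, C5-O1 and C7-C5 are about equally far along at the transition state of the amino member. Averaged over the two bonds, the mean share of their change in bond order that the two forming and breaking bonds have made at the transition state of the amino member, 53%, and that at the transition state of the aminooxy member, 53%, are about the same, and the transition state is central in both members. On how evenly the bonds change: the synchronicity at the transition state of the amino member, 1.00, is larger than that at the transition state of the aminooxy member, 0.91. What remains is the product side of each step, where the calculation finds that the reaction energy in electronic energy at B3LYP-D3/TZVP in the gas phase (between the molecules of the two sides, each as the data set optimised it on its own) for the aminooxy member, 33.9 kcal/mol, is higher than that for the amino member, 32.6 kcal/mol.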